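Bonds to track in `C[C:5]1=[C:9](c2ccc(F)cc2)[N:6](C)[C:2](=[O:4])[C:1]1=O>>C[C:5](/[C:9](c1ccc(F)cc1)=[N:6]/C)=[C:1]=O.[C-:2]#[O+:4]`: N6-C2 and C2-C1 have to break, and none has to form. The step drawn here, read from left to right, is a loss of carbon monoxide from a pyrrole-2,3-dione to an imidoylketene.

The reactant `C[C:5]1=[C:9](c2ccc(F)cc2)[N:6](C)[C:2](=[O:4])[C:1]1=O` is a five-membered ring. Walking round it: C1 and C2 are neighbouring carbonyl carbons, with O4 on C2; N6 carries a methyl group; C9 carries the fluorophenyl ring; C5 carries the other methyl group and closes back onto C1. C5-C9 is drawn double in the reactant. Both breaking bonds end at C2, so that carbon leaves the ring with O4 still on it and goes off as carbon monoxide. C2-O4 is drawn double on the left and triple on the right.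

What stays behind is an open chain running from C1 through C5 and C9 to N6. Note for later: N6 starts bonded to C2, C9 and its methyl carbon, and in the drawn product it keeps only C9 and the methyl carbon. C1 starts bonded to C2, C5 and its own unlabelled oxygen, and in the drawn product it keeps only C5 and that oxygen. Reading the product along the chain, C1-C5 rises to a double bond, C5-C9 drops to a single bond and N6-C9 rises to a double bond. That leaves the ketene at C1. The fluorine on the aryl ring and both methyl groups are untouched as drawn.

Conventions for these notes: barriers are counted from the minimum at the reactant end of the path; unless something else is named they are given in electronic energy, in the gas phase, at B3LYP-D3(BJ)/def2-SVP. Also, the bond orders are of Wiberg's kind, in the IAO basis and the charges are IAO charges.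

Now along the path, with the eye on C2 and its two ring bonds, N6-C2 and C2-C1: at 50% of the stretch of the path in which the bonds change the electronic energy at B3LYP-D3(BJ)/def2-SVP in the gas phase is 50.2 kcal/mol above the minimum at the reactant end of the path, with N6-C2 at 2.02 Å (bond order 0.38), C2-C1 at 2.19 Å (0.31).

Where does the transition state lie? The transition state lies at 58% of the stretch of the path in which the bonds change.

How high is it? The climb comes out as a 50.6 kcal/mol barrier in electronic energy above the minimum at the reactant end of the path at B3LYP-D3(BJ)/def2-SVP in the gas phase. Beside it stands a 47.8 kcal/mol barrier in electronic energy above the minimum at the reactant end of the path at ωB97M-V/def2-TZVP//B3LYP-D3(BJ)/def2-SVP in the gas phase.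

How much of the change in bond order have the two breaking bonds made at the transition state? The two breaking bonds have made 74% of their change in bond order at the transition state, on average: by that measure (under 40% early, over 60% late) it is late; where it lies on the way, in per cent of the stretch, is another measure. Along the path the bonds change in one stage.

Look again at C2, with N6-C2 and C2-C1: at 76% of the stretch of the path in which the bonds change the electronic energy at B3LYP-D3(BJ)/def2-SVP in the gas phase is 49.2 kcal/mol above the minimum at the reactant end of the path, with N6-C2 at 2.29 Å (bond order 0.19), C2-C1 at 2.53 Å (0.09).

At 76% of that stretch the path is not yet at its end: the energy there lies 7.4 kcal/mol above the minimum at the product end of the path. The calculation gives a 41.8 kcal/mol reaction energy in electronic energy between the minima at the two ends of the path at B3LYP-D3(BJ)/def2-SVP in the gas phase. On the same geometries the more reliable ωB97M-V/def2-TZVP gives this step a reaction energy of +32.6 kcal/mol.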